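Reading this as someone who makes molecules, I look first at what hangs on each reacting carbon. In `C/[C:7]([NH2:11])=[CH:8]/[CH2:2][OH:4]` the carbon C7 carries a methyl group and the amino nitrogen N11, and it is double-bonded to C8. C8 is joined to the methylene carbon C2, and C2 carries the hydroxyl oxygen O4. So the chain holds a nitrogen group on one side of the double bond and an alcohol group on the other. N11 has two hydrogens, and the one that matters here is H11. The other partner, `[CH2:6]=[CH2:9]`, is bare ethylene: C6 and C9 carry only hydrogens.

Here is the reaction as drawn: `[CH2:6]=[CH2:9].C/[C:7](=[CH:8]/[CH2:2][OH:4])[NH2:11]>>[H]/[N:11]=[C:7](/C)[CH:8]=[CH2:2].[CH3:6][CH2:9][OH:4]`.

Read across the arrow. H11 goes from N11 to C6, and O4 goes from C2 to C9. Two bonds form, C6-H11 and C9-O4, and two bonds break, H11-N11 and O4-C2. Meanwhile the skeleton shifts: C7-N11 rises to a double bond, C7-C8 drops to a single bond, C8-C2 rises to a double bond, and C9-C6 drops to a single bond. One product is `[H]/[N:11]=[C:7](/C)[CH:8]=[CH2:2]`, where N11 keeps one hydrogen and C7 keeps its methyl group. The other is `[CH3:6][CH2:9][OH:4]`, with the former H11 on C6 and O4 on C9. Counting around, H11, N11, C7, C8, C2, O4, C9 and C6 make a ring of eight atoms at the transition state.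

Before any calculation, what should one make of this? The forecaster expected the hydrogen to move first, with the nitrogen lone pair pushing into the new imine. It reasoned that hydroxide would be a poor leaving group and that oxygen would be a poor nucleophile toward an unactivated alkene. The forecaster concluded that O4 would stay on C2 until the C7-N11 double bond was largely developed. The path should then run in two stages, with H11 moving first and O4 changing partners only afterwards. The forecaster pictured a late transition state that would look like the product around N11 and C7. It thought that the unactivated ethylene and the poor leaving group would both push the barrier up.

Now the calculation. Barriers are counted from the complex of the two partners; unless something else is named they are given in electronic energy, in the gas phase, at B3LYP-D3(BJ)/def2-SVP. The bond orders are of Wiberg's kind, in the IAO basis and the charges are IAO charges.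

Where does the transition state lie? The transition state lies at 37% of the stretch of the path in which the bonds change. The place to look there is the pair of bonds at H11 and the pair at O4. At 37% of the stretch of the path in which the bonds change the electronic energy at B3LYP-D3(BJ)/def2-SVP in the gas phase is 60.4 kcal/mol above the complex of the two partners, with C6-H11 at 1.21 Å (bond order 0.66), C9-O4 at 1.94 Å (0.39), H11-N11 at 1.59 Å (0.24), O4-C2 at 1.54 Å (0.77).

How high is that climb? This point stands for a barrier in electronic energy above the complex of the two partners at B3LYP-D3(BJ)/def2-SVP in the gas phase that comes to 60.4 kcal/mol. Beside it stands a barrier in electronic energy above the complex of the two partners at ωB97M-V/def2-TZVP//B3LYP-D3(BJ)/def2-SVP in the gas phase that comes to 67.8 kcal/mol. On height, the blind forecast of 52.0 kcal/mol for the barrier in electronic energy above the complex of the two partners at B3LYP-D3(BJ)/def2-SVP in the gas phase came out 8.4 kcal/mol too low. The blind forecast that the transition state would be late does not hold: judged by how far the bond changes have come, the transition state is central.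

Which bonds have moved most at the top? Start with the bond that the hydrogen leaves. H11-N11 is further along than C9-O4 at the transition state, and at the transition state, H11-N11 is further along than O4-C2. Now the new bond to that hydrogen. At the transition state, C9-O4 is less advanced than C6-H11, and at the transition state, C6-H11 is further along than O4-C2. On the two bonds of the oxygen, at the transition state, C9-O4 is further along than O4-C2.

Do the bonds change together or one after the other? The blind forecast that the path would run in two stages does not hold: the path runs in one stage. How do the two bonds at H11 run? Along the path H11-N11 and C6-H11 change together. H11-N11 is half changed at 27% of the stretch of the path in which the bonds change, and C6-H11 is half changed at 28% of that stretch. For the two bonds at O4, C9-O4 is half changed at 43% of that stretch, and O4-C2 is half changed at 61% of that stretch. Comparing hydrogen with oxygen, the blind forecast that H11-N11 would change before C9-O4 along the path holds: along the path H11-N11 changes before C9-O4. Along the path C6-H11 changes before C9-O4, and along the path H11-N11 changes before O4-C2.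

The next stop is O4 with its two carbons, and the former H11 on C6. At 77% of the stretch of the path in which the bonds change the electronic energy at B3LYP-D3(BJ)/def2-SVP in the gas phase is 36.0 kcal/mol above the complex of the two partners, with C6-H11 at 1.10 Å (bond order 0.87), C9-O4 at 1.56 Å (0.86), H11-N11 at 1.83 Å (0.07), O4-C2 at 1.87 Å (0.28).

The point at 77% of that stretch is not the path's end: its energy stands 43.0 kcal/mol above the minimum at the product end of the path. The step has a reaction energy of -7.0 kcal/mol in electronic energy between the minima at the two ends of the path at B3LYP-D3(BJ)/def2-SVP in the gas phase.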